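What the forecaster could see was the drawn reaction `[H]/[N:8]=[CH:3]/[CH:5]1C(=C)N[C:7]1=C>>C=C1N[C:7](=C)[NH:8][CH:3]=[CH:5]1`, the list of the bonds that change, and the method and medium; it had no computed geometry, energy or bond order. The reactant `[H]/[N:8]=[CH:3]/[CH:5]1C(=C)N[C:7]1=C` is a four-membered ring made of a nitrogen and three carbons. Two of these carbons, C7 among them, each carry an exocyclic methylene group. The third, C5, carries the imine side chain, in which C3 is joined to C5 and doubly bonded to N8. In the product `C=C1[CH:5]=[CH:3][NH:8][C:7](=C)N1` the ring has six members. C7 has left C5 and is now attached to N8. On the way C7-C5 breaks and N8-C7 forms. In the drawings N8-C3 drops to a single bond, and C3-C5 rises to a double bond. At the saddle point the reacting atoms N8, C3, C5 and C7 form a ring of four atoms.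

From these structures the forecaster reasoned that the step is a shift of C7 across the three-atom unit from C5 to N8. It reasoned that such a shift could hardly be a clean pericyclic event, and it expected a polarised transition state with the old bond breaking ahead of the new one forming. The forecaster argued that the ring nitrogen beside C7 should support positive character on that carbon. The forecaster thought that the electron pair left on C5 would spread over the side chain as far as N8. Opening of the small ring and the conjugation of the product were expected to bring the barrier down, yet the forecaster judged that the cleavage of a full carbon-carbon single bond in the gas phase should keep it from being small. For the geometry it expected both distances to be stretched to a like degree, with the forming contact expected to be the longer of the two. The forecaster concluded that the transition state should be central.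

The geometry comes first in the calculation. The optimised saddle point has an N8-C7 distance of 2.17 Å at the transition state, against an N8-C7 distance of 1.39 Å at the product end of the path. The blind forecast of 2.30 Å for N8-C7 at the transition state came out 0.13 Å too long, which counts as a hit. For the other bond, the starting value is a C7-C5 distance of 1.53 Å at the reactant end of the path, and the saddle point shows a C7-C5 distance of 2.16 Å at the transition state. On this second distance, the forecast of 2.15 Å for C7-C5 came out 0.01 Å too short, which counts as a hit.

The height of the saddle point is the next question, and it needs a convention: what follows is electronic energy at ωB97M-V/def2-TZVP on geometries from B3LYP-D3(BJ)/def2-SVP in the gas phase wherever nothing else is named, with each barrier counted from the minimum at the reactant end of the path. The calculation finds a barrier in electronic energy above the minimum at the reactant end of the path at ωB97M-V/def2-TZVP//B3LYP-D3(BJ)/def2-SVP in the gas phase that comes to 61.3 kcal/mol. As to that figure, the blind forecast of 36.0 kcal/mol for the barrier in electronic energy above the minimum at the reactant end of the path at ωB97M-V/def2-TZVP//B3LYP-D3(BJ)/def2-SVP in the gas phase came out 25.3 kcal/mol too low. The other end of the path lies at a reaction energy in electronic energy between the minima at the two ends of the path at ωB97M-V/def2-TZVP//B3LYP-D3(BJ)/def2-SVP in the gas phase that comes to -29.8 kcal/mol.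

There remains the place of the saddle point along the change in bonding. Here charges are IAO charges and bond orders are Wiberg bond orders in the IAO basis, at B3LYP-D3(BJ)/def2-SVP. In these terms C7-C5 has covered 54% of the way to its product bond order at the transition state, while N8-C7 has covered 25% of the way to its product bond order. The two bonds that only change their order show a bond order of 1.15 for C3-C5 and a bond order of 1.81 for N8-C3. On average the two forming and breaking bonds stand at 40% of their change in bond order. Concerning the location of the saddle point, the blind forecast that the transition state would be central does not hold: this is an early transition state.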